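`C[C:3]#[CH:4].C1CC1[S:8][OH:6]>>C/[CH:3]=[CH:4]/[S@:8](C1CC1)=[O:6]`

`C[C:3]#[CH:4].COC(=O)c1ccc([S:8][OH:6])cc1>>COC(=O)c1ccc([S@@:8](/[CH:4]=[CH:3]/C)=[O:6])cc1`

One class holds both reactions shown: taken from left to right as drawn, either one is a syn addition of a sulfenic acid to an alkyne over five centres, giving the vinyl sulfoxide.

The single change from the cyclopropyl member to the 4-(methoxycarbonyl)phenyl member is the group on S8: a cyclopropyl ring in the one, and in the other a benzene ring that carries a methoxycarbonyl group opposite its point of attachment. In each member the left-hand side holds two molecules. One is propyne, with the methyl group on C3 and a hydrogen on C4 of the C3-C4 triple bond. The other is the sulfenic acid, in which S8 bears the varied group and the oxygen O6, and O6 bears H6. The right-hand side holds one molecule, the vinyl sulfoxide. It has two bonds that the left-hand side lacks, C3-H6 and C4-S8, and the bond O6-H6 is gone. The bond C3-C4 is triple on the left-hand side and double on the right-hand side. The sulfur-oxygen bond is drawn single on the left-hand side and double on the right-hand side. On both sides the varied group is attached through a ring carbon directly to S8, an atom whose bonds change. In the 4-(methoxycarbonyl)phenyl member the methoxycarbonyl group stands further off, on the far side of the benzene ring from S8.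

The same structures, optimised at B3LYP-D3(BJ)/def2-SVP, are used for both kinds of energy, and the harmonic frequencies come from that level; the four reaction energies are computed at B3LYP-D3(BJ)/def2-SVP for the gas phase; reaction energies are ranked with their signs, the more negative being the lower, and not ranked at 1.0 kcal/mol or less apart; either member's reaction energy is a difference between the separate, relaxed molecules of the two sides: right-hand side less left-hand side; each free energy is that of ideal gases at 1 atm and 298.15 K; where two molecules become one, the free motion of two is traded for vibration in one, and the entropy so lost puts the reaction energy in free energy above the electronic one. In electronic energy the cyclopropyl member shows a reaction energy of -26.3 kcal/mol, the 4-(methoxycarbonyl)phenyl member one of -22.2 kcal/mol; the two differ by 4.1 kcal/mol, with the cyclopropyl member the lower. The cyclopropyl member has a reaction energy of -11.9 kcal/mol in free energy, the 4-(methoxycarbonyl)phenyl member one of -8.2 kcal/mol: the cyclopropyl member is lower in reaction energy by 3.7 kcal/mol. On paper, the 4-(methoxycarbonyl)phenyl member's reaction forwards and the cyclopropyl member's backwards add up to an exchange, whose energy is the 4-(methoxycarbonyl)phenyl member's reaction energy less the cyclopropyl member's. The cyclopropyl member's reaction energy shifts by +14.4 kcal/mol between electronic energy and free energy; the 4-(methoxycarbonyl)phenyl member's shifts by +14.0 kcal/mol; with its sign, the difference is +4.1 kcal/mol before and +3.7 kcal/mol after the change, 0.4 kcal/mol apart. In this class, where 279 pairs of 200 reactions are counted, the median shift of a reaction energy is 14.5 kcal/mol in size, the median change of a difference 0.4 kcal/mol; eight in ten differences change by 0.7 kcal/mol or less; 191 pairs can be ranked in electronic energy, and in free energy the ranking is unchanged in 178, reversed in none and lost, as too close, in 13; this pair is one of the pairs counted for the class. If a pair is a new one of this class, the difference in electronic energy serves as the estimate in free energy, to within 0.7 kcal/mol eight times out of ten; in 178 of the 191 ranked pairs the lower member stays the same; for a single reaction energy the median shift is 14.5 kcal/mol: at least twice a difference's 0.4 kcal/mol; the 0.7 kcal/mol reflects how the differences scatter, not how accurate the harmonic treatment is. In this pair the difference changes by 0.4 kcal/mol, within the rule's 0.7 kcal/mol; and the cyclopropyl member keeps the lower reaction energy from electronic energy to free energy.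

How often such an estimate holds was counted on some computed cases of the class; for further cases it may hold less often.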